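The bond that has to break in `CC(=O)O[C:9]1=[CH:2][S:8][C@H:6]1C>>CC(=O)O/[C:9]([CH:2]=[S:8])=[CH:6]\C` is S8-C6. No pair of atoms that stands apart on the left becomes bonded on the right, so no connection has to be made between separate atoms; what is drawn beyond the break is a shift of double bonds. On the right, S8-C2 rises to a double bond, C9-C6 rises to a double bond, and C2-C9 drops to a single bond. The reactant `CC(=O)O[C:9]1=[CH:2][S:8][C@H:6]1C` contains a ring of four atoms, three of them carbon and one sulfur. Going round it, C9 is double-bonded to C2, C2 is singly bonded to S8, S8 to C6, and C6 back to C9. C9 carries the acetoxy group, C6 carries a methyl group and one hydrogen, and C2 carries one hydrogen. C6 is a stereocentre on the left and a doubly bonded carbon on the right. The product `C/[CH:6]=[C:9](/[CH:2]=[S:8])OC(C)=O` has no ring: S8 is a terminal atom, double-bonded to C2, and C2 hangs on C9, which also holds the acetoxy group and the double bond to C6. The ester group is drawn alike on both sides.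

As drawn, from left to right, this step is a four-electron ring opening of a 2H-thiete.

What the structures leave open is how the energy runs along the path, where the transition state lies and how long S8-C6 is there. Two conventions apply from here on. The level is B3LYP-D3(BJ)/def2-SVP in the gas phase, the energies are given in electronic energy and a barrier is counted from the minimum at the reactant end of the path, unless something else is named. Bond orders are Wiberg bond orders in the IAO basis. The path runs in one stage. The bond to look at along the way is S8-C6, between the sulfur atom S8 and the methyl-bearing carbon C6. At 27% of the stretch of the path in which the bonds change, the electronic energy at B3LYP-D3(BJ)/def2-SVP in the gas phase is 18.2 kcal/mol above the minimum at the reactant end of the path, with S8-C6 at 2.25 Å (bond order 0.82). Where does the transition state lie? The transition state is reached at 52% of the stretch of the path in which the bonds change. Again S8 and C6 are the atoms to look at there. At 52% of the stretch of the path in which the bonds change, the electronic energy at B3LYP-D3(BJ)/def2-SVP in the gas phase is 23.0 kcal/mol above the minimum at the reactant end of the path, with S8-C6 at 2.48 Å (bond order 0.57). The point at 52% of that stretch is not the path's end: its energy stands 29.7 kcal/mol above the minimum at the product end of the path. The calculation gives a -6.7 kcal/mol reaction energy at B3LYP-D3(BJ)/def2-SVP in the gas phase, in electronic energy, between the minima at the two ends of the path. How high is the barrier? In the calculation the step faces a 23.0 kcal/mol barrier at B3LYP-D3(BJ)/def2-SVP in the gas phase, in electronic energy, above the minimum at the reactant end of the path, with a 29.6 kcal/mol barrier at ωB97M-V/def2-TZVP//B3LYP-D3(BJ)/def2-SVP in the gas phase, in electronic energy, above the minimum at the reactant end of the path beside it. How far has the bond change come at the transition state? Judged by how far the bond change has come at the transition state, 47% (under 40% early, over 60% late), the transition state is central; the per cent of the stretch says where it lies on the way, which is another measure. And at what point of the stretch is S8-C6 through the middle of its change? S8-C6 has made half of its change by 54% of the stretch of the path in which the bonds change.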